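In `C=[CH:7][O:4]C.C=C(C)[CH:3]=[CH2:9]>>C=C(C)[CH:3]([CH2:9][O:4]C)[CH:7]=C` C3-C7 forms, C9-O4 forms, O4-C7 breaks and C3-C9 drops to a single bond. A class here gathers steps in which the same bonds change; in this step a carbon-carbon bond forms, a carbon-oxygen bond forms, a carbon-oxygen bond breaks and a carbon-carbon double bond becomes a single bond; its fellow members are steps that start from two molecules, from a public data set, recomputed here. Of a structure only the changing bonds, and which of them have an atom in common, decide on membership; 10 non-hydrogen atoms is the largest member's size.

One molecule is methyl vinyl ether, `C=[CH:7][O:4]C`. Its double bond joins an unsubstituted methylene carbon to C7; C7 carries one hydrogen and is joined to O4, and O4 carries the methyl group. The other molecule is isoprene, `C=C(C)[CH:3]=[CH2:9]`, a chain of four carbons with two double bonds. C3 and C9 are the two carbons of the double bond that bears no methyl group. C9 is a terminal methylene carbon, and C3 carries one hydrogen and is joined to the carbon that bears the methyl group. At the saddle point C3, C7, O4 and C9 make a ring of four atoms. In the product C3 is a saturated carbon bearing one hydrogen, the isopropenyl group, a vinyl group attached through C7, and C9, which is now a methylene carbon bearing the methoxy group.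

One level throughout, B3LYP-D3(BJ)/def2-SVP, geometries and harmonic frequencies included; 298.15 K, ideal gases at 1 atm each; in this class two molecules meet at the saddle point; each barrier is taken from the separated molecules. A Gibbs free energy of activation adds to the electronic barrier the changes in zero-point energy, thermal enthalpy and, times minus the temperature, entropy. In free energy the barrier of this step reads 77.6 kcal/mol, in electronic energy 66.1 kcal/mol: they differ by the correction, +11.5 kcal/mol. At the saddle point the two partners travel and tumble as one body; the free motion that is lost shows in the entropy term, +12.3 kcal/mol by itself. 170 of this class's steps give a median correction of +12.6 kcal/mol; their middle four fifths span +9.8 kcal/mol to +14.2 kcal/mol; the step told here lies inside that range. To estimate a further step of this class, add 12.6 kcal/mol to its electronic barrier and expect to be within 2.8 kcal/mol, as for at least four in five counted steps. Applied here the rule yields 78.7 kcal/mol, the calculation 77.6 kcal/mol; that leaves 1.1 kcal/mol, which is inside the margin.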